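Before any energy, what does the drawing itself say? The first molecule is `C=C/[CH:4]=[N+:2](/C)[O-:6]`. Its C4 carries a vinyl group and one hydrogen and is joined by a double bond to N2. N2 bears a methyl group and O6, with a positive formal charge on N2 and a negative one on O6. The second molecule is `C[C:8](C)=[CH:3]CC#N`. Its double bond joins C8, which carries two methyl groups, to C3, which carries one hydrogen and a cyanomethyl group.

What has to happen? Two bonds form, and a ring of five atoms closes from C4, N2, O6 and the two alkene carbons. Which two bonds, though? One pairing makes C4-C8 and O6-C3: `C=C/[CH:4]=[N+:2](/C)[O-:6].C[C:8](C)=[CH:3]CC#N>>C=C[C@@H:4]1[N:2](C)[O:6][C@H:3](CC#N)[C:8]1(C)C`. The other makes C4-C3 and O6-C8: `C=C/[CH:4]=[N+:2](/C)[O-:6].C[C:8](C)=[CH:3]CC#N>>C=C[C@H:4]1[N:2](C)[O:6][C:8](C)(C)[C@H:3]1CC#N`. Each pairing comes as exo and as endo, named by the cyanomethyl group. The endo paths end in `C=C[C@@H]1N(C)O[C@@H](CC#N)C1(C)C` at oxygen and `C=C[C@H]1[C@H](CC#N)C(C)(C)ON1C` at carbon. That makes four paths from one start, called here by where the cyanomethyl-bearing carbon bonds: at oxygen, or at carbon.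

What could be guessed from the structures alone? The forecaster reasoned that the small O6 could reach the doubly methylated C8 at low cost. It expected C4 with its vinyl group to pair with C3 and its single substituent. The forecaster argued that the reverse pairing would force C4 against the two methyl groups and should lie well above. Within each pairing it reasoned that exo should lie below endo. It judged that this gap should be the smaller one because the cyanomethyl group could partly avoid the methyl group on N2. The forecaster expected that the exo path at carbon would come lowest, its endo partner next, then the exo path at oxygen and finally the endo path at oxygen.

What follows is electronic energy at ωB97M-V/def2-TZVP on geometries from B3LYP-D3(BJ)/def2-SVP in the gas phase, with each barrier counted from the separated molecules, wherever nothing else is named. Now the four barriers. The blind forecast that the barriers would rise in the order the exo cyanomethyl-bearing carbon at carbon path, the endo cyanomethyl-bearing carbon at carbon path, the exo cyanomethyl-bearing carbon at oxygen path and the endo cyanomethyl-bearing carbon at oxygen path holds as far as the calculation tells them apart: in rising order of the barrier in electronic energy above the separated molecules at ωB97M-V/def2-TZVP//B3LYP-D3(BJ)/def2-SVP in the gas phase: the exo cyanomethyl-bearing carbon at carbon path, 14.1 kcal/mol, and the endo cyanomethyl-bearing carbon at carbon path, 14.6 kcal/mol, about the same; the exo cyanomethyl-bearing carbon at oxygen path, 17.4 kcal/mol; the endo cyanomethyl-bearing carbon at oxygen path, 20.2 kcal/mol.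

How close are the two paths at carbon? The barrier in electronic energy above the separated molecules at ωB97M-V/def2-TZVP//B3LYP-D3(BJ)/def2-SVP in the gas phase of the exo cyanomethyl-bearing carbon at carbon path and that of the endo cyanomethyl-bearing carbon at carbon path lie 0.5 kcal/mol apart, which counts as about the same. The exo cyanomethyl-bearing carbon at carbon path and the endo cyanomethyl-bearing carbon at carbon path lie too close to name a winner.

And the two exo paths? The barrier in electronic energy above the separated molecules at ωB97M-V/def2-TZVP//B3LYP-D3(BJ)/def2-SVP in the gas phase of the exo cyanomethyl-bearing carbon at carbon path lies 3.3 kcal/mol below that of the exo cyanomethyl-bearing carbon at oxygen path. What of the exo path at carbon beside the endo path at oxygen? The barrier in electronic energy above the separated molecules at ωB97M-V/def2-TZVP//B3LYP-D3(BJ)/def2-SVP in the gas phase of the endo cyanomethyl-bearing carbon at oxygen path lies 6.1 kcal/mol above that of the exo cyanomethyl-bearing carbon at carbon path.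

What do the saddle points look like, and is any of them lopsided? The bond orders are of Wiberg's kind, in the IAO basis, at B3LYP-D3(BJ)/def2-SVP. Take the paths in turn. On the exo path at oxygen the saddle point shows C4-C8 at 2.20 Å and O6-C3 at 1.99 Å at the transition state of the exo cyanomethyl-bearing carbon at oxygen path. Here C4-C8 has covered 42% of the way to its product bond order, and O6-C3 has covered 44% of the way to its product bond order. Does one new bond run ahead of the other? O6-C3 and C4-C8 are about equally far along at the transition state of the exo cyanomethyl-bearing carbon at oxygen path.

The exo path at carbon has C4-C3 at 2.22 Å and O6-C8 at 2.03 Å at the transition state of the exo cyanomethyl-bearing carbon at carbon path. What about progress there? C4-C3 has covered 41% of the way to its product bond order, and O6-C8 has covered 42% of the way to its product bond order. Again the question of balance: at the transition state of the exo cyanomethyl-bearing carbon at carbon path, O6-C8 and C4-C3 are about equally far along.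

The endo path at carbon comes to C4-C3 at 2.16 Å and O6-C8 at 2.03 Å at the transition state of the endo cyanomethyl-bearing carbon at carbon path. For its bonds, C4-C3 has covered 44% of the way to its product bond order, and O6-C8 has covered 43% of the way to its product bond order. C4-C3 and O6-C8 are about equally far along at the transition state of the endo cyanomethyl-bearing carbon at carbon path.

The endo path at oxygen remains, with C4-C8 at 2.22 Å and O6-C3 at 1.99 Å at the transition state of the endo cyanomethyl-bearing carbon at oxygen path. There C4-C8 has covered 41% of the way to its product bond order, and O6-C3 has covered 44% of the way to its product bond order. O6-C3 and C4-C8 are about equally far along at the transition state of the endo cyanomethyl-bearing carbon at oxygen path.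

Where on the road from the reactants to the product do these saddle points stand? The transition state is central in all four paths.

Now the far side of each path. The exo path at oxygen has a reaction energy of -31.2 kcal/mol in electronic energy between the separate, relaxed molecules of the two sides at ωB97M-V/def2-TZVP//B3LYP-D3(BJ)/def2-SVP in the gas phase on the exo cyanomethyl-bearing carbon at oxygen path. For the exo path at carbon the calculation shows a reaction energy of -30.2 kcal/mol in electronic energy between the separate, relaxed molecules of the two sides at ωB97M-V/def2-TZVP//B3LYP-D3(BJ)/def2-SVP in the gas phase on the exo cyanomethyl-bearing carbon at carbon path. The endo path at carbon comes to a reaction energy of -33.0 kcal/mol in electronic energy between the separate, relaxed molecules of the two sides at ωB97M-V/def2-TZVP//B3LYP-D3(BJ)/def2-SVP in the gas phase on the endo cyanomethyl-bearing carbon at carbon path. The endo path at oxygen has a reaction energy of -31.8 kcal/mol in electronic energy between the separate, relaxed molecules of the two sides at ωB97M-V/def2-TZVP//B3LYP-D3(BJ)/def2-SVP in the gas phase on the endo cyanomethyl-bearing carbon at oxygen path.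

Does the reaction energy go along with the barrier here?

Among the four paths, in two of the three pairs that differ in both, the lower barrier in electronic energy above the separated molecules at ωB97M-V/def2-TZVP//B3LYP-D3(BJ)/def2-SVP in the gas phase goes with the lower reaction energy between the separate, relaxed molecules of the two sides, in the other one with the higher: the two do not go one way together; in two further pairs the barrier differs though the reaction energy does not.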